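The path starts at its reactant end, where all bonds of the two molecules stand as drawn. The reaction as drawn is `FC(F)[C:7]#[N+:1][S-:5].C[C:6]1=[CH:9]CCC1=O>>C[C@:6]12C(=O)CC[C@H:9]1[S:5][N:1]=[C:7]2C(F)F`. The step drawn here, read from left to right, is a 1,3-dipolar cycloaddition of a nitrile sulfide to an alkene.

One molecule is the nitrile sulfide, `FC(F)[C:7]#[N+:1][S-:5]`. Its reacting atoms lie in a chain of three, C7, N1 and S5. C7 is joined to N1 by a triple bond, N1 carries a positive formal charge, and S5, at the other end of the chain, carries a negative one. C7 also bears a difluoromethyl group, a carbon with two fluorines and one hydrogen.

The other molecule is the cyclopentenone `C[C:6]1=[CH:9]CCC1=O`, a five-membered ring with one ketone group and one carbon-carbon double bond, C6-C9. C6 bears a methyl group and is bonded directly to the ketone carbon, and it carries no hydrogen. C9 bears one hydrogen and is bonded to a ring methylene group.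

Two bonds form in this step. C7-C6 is a new bond, joining the nitrile carbon to the alkene carbon with the methyl group. S5-C9 is a new bond, joining the sulfur to the alkene carbon with the hydrogen. C7-N1, a triple bond on the left of the arrow, is a double bond on the right. C6-C9 drops to a single bond. No atom leaves either molecule, and the two formal charges are gone in the product, `C[C@:6]12C(=O)CC[C@H:9]1[S:5][N:1]=[C:7]2C(F)F`.

The product holds two five-membered rings that share one bond. The new ring runs through C6, C7, N1, S5 and C9, and the ring of the ketone keeps its place beside it. C6 now carries the methyl group, the ketone carbon, C9 and C7. C9 carries S5, its hydrogen, C6 and the ring methylene group. C7 keeps the difluoromethyl group and is double-bonded to N1. The ketone group stays on its carbon next to C6, and both C6 and C9 are drawn as stereocentres.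

How far a bond has come means the share that it has made of its change in Wiberg bond order between the path's two ends; energies are electronic, at B3LYP-D3(BJ)/def2-SVP, in the gas phase, counted from the complex of the two partners. The step has a barrier of 13.0 kcal/mol and a reaction energy of -31.6 kcal/mol. At the saddle point C7-C6 measures 2.26 Å (bond order 0.26) and S5-C9 measures 2.63 Å (bond order 0.31). The 410 steps of its class, computed alike, have a median of 27% for how far the two forming bonds have come at the saddle point, and eight of ten lie between 22% and 32%; here it is 30% on the mean: this step lies inside that span. Of these steps the half with a reaction energy of -33.6 kcal/mol or under has its saddle points at a median of 26%, the other half at 29%: in this class the bonds have come less far at the saddle points of the more downhill steps; this step is of the less downhill half. Over 87 classes computed alike the classes' saddle points lie at a median of 27% in the most downhill third of the classes, by their median reaction energies (-107.9 kcal/mol to -31.5 kcal/mol), of 39% in the middle third and of 51% in the third at the uphill end (-9.5 kcal/mol to +39.7 kcal/mol); this step's class, at -33.6 kcal/mol, stands in the first third; for related steps textbooks know this direction, the more downhill the earlier the saddle point, as the Hammond postulate. A next step of this step's class has 5 points to allow for around the class's median: eight of ten or more of its steps keep within that; less far the more downhill that next step is. For steps of this kind the more reliable ωB97M-V/def2-TZVP puts the reaction energy about 10 kcal/mol lower than B3LYP-D3(BJ)/def2-SVP does, which would make it about -42 kcal/mol for this step. At ωB97M-V/def2-TZVP the median reaction energy for this step's class would be about -44 kcal/mol in place of -33.6 kcal/mol.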